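The forecaster thought first of a three-membered ring that would open while a formyl group shifts from nitrogen to carbon. What can be read off the drawing itself? The reactant is `O=[C:2]1[N:6]([CH:7]=O)[C@H:9]1O`: C2, N6 and C9 make up the ring, N6 carries the formyl carbon C7, and C9 carries a hydroxyl group. The product is `O=[C:2]=[N:6][C@H:9](O)[CH:7]=O`, an open chain. Between the two pictures C9-C2 breaks, C7-N6 breaks and C9-C7 forms.

What did the forecaster make of this? The forecaster pictured a single transition state in which C7 would bridge N6 and C9 while C9-C2 lengthens. It reasoned that opening the ring and building the cumulated unit at C2 and N6 should push the reaction strongly toward the product. It reasoned that loss of C9-C2 would leave positive character on C9, and that the oxygen lone pair of the hydroxyl group would steady it. The forecaster concluded that C9-C2 should therefore be substantially broken at the transition state. C7-N6, by contrast, was expected to be only moderately stretched. On the barrier the forecaster argued that the delocalisation between the formyl group and N6 would have to be given up, and that the acyl shift would be a tight three-centre event. It expected the barrier to stay appreciable for these reasons. The forecaster judged that advanced breaking on one side and incomplete migration on the other would place the transition state centrally.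

What has to be known before any of this can be weighed? The geometry of the saddle point comes before anything else. There the four reacting atoms form a ring, and the calculation gives C9-C2 at 1.61 Å and C7-N6 at 1.62 Å and C9-C7 at 1.74 Å at the transition state.

How much bonding do these distances carry? A convention is needed: by bond order is meant the Wiberg bond order in the IAO basis, by charge the IAO charge, at B3LYP-D3(BJ)/def2-SVP on the data set's geometries. With it the calculation gives a bond order of 0.65 for C9-C2 at the transition state, a bond order of 0.64 for C7-N6 and a bond order of 0.56 for C9-C7. For the breaking bonds side by side, the bond order of C9-C2 at the transition state, 0.65, and that of C7-N6, 0.64, are about the same. The bond inside the cumulated unit shows a bond order of 1.40 for N6-C2 at the transition state.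

How far has each bond come, set against its values in the reactant and the product? On the shares of change: C9-C2 has made 29% of its change in bond order at the transition state, C7-N6 has made 41% of its change in bond order, and C9-C7 has made 59% of its change in bond order. For the new bond set against the ring bond, at the transition state, C9-C2 is less advanced than C9-C7. At the shifting formyl carbon, at the transition state, C9-C7 is further along than C7-N6. As an overall figure, on average the three forming and breaking bonds stand at 43% of their change in bond order at the transition state.

Does C9 carry positive charge at the saddle point? The calculation puts 0.12 e on C9, beside -0.26 e on N6 and 0.45 e on C2.

How high is the saddle point? A word on the accounting is needed: energies are given in electronic energy at B3LYP-D3/TZVP in the gas phase, unless something else is named, and a barrier is counted from the reactant as the data set optimised it on its own. The saddle point and the energies, at B3LYP-D3/TZVP, come from the RGD1 data set, which assigned the saddle point to this reaction with a trained classifier and reports no path followed from it at a DFT level; ours, on the data set's geometries, are the bond orders and charges, at B3LYP-D3(BJ)/def2-SVP. The data set lists this step in the opposite direction: the side told here as the reactant is the one that it lists as the product, and the barrier told here is counted from the data set's own energies of the saddle point and of that side. The calculation gives a barrier in electronic energy at B3LYP-D3/TZVP in the gas phase (above the reactant as the data set optimised it on its own) that comes to 49.7 kcal/mol. For the balance of the two sides it gives a reaction energy in electronic energy at B3LYP-D3/TZVP in the gas phase (between the molecules of the two sides, each as the data set optimised it on its own) that comes to -30.3 kcal/mol. The way back meets a reverse barrier of 80.1 kcal/mol in electronic energy at B3LYP-D3/TZVP in the gas phase (above the product as the data set optimised it on its own).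

Now the items one at a time. On the ring bond: the blind forecast of 2.15 Å for C9-C2 at the transition state is 0.54 Å longer than the calculated value. On the bond from nitrogen to the formyl carbon: the forecast of 1.75 Å for C7-N6 is 0.13 Å longer than the calculated value and counts as a hit. On the position of the transition state: the blind forecast that the transition state would be central holds: the transition state is central. On the height: the blind forecast of 31.0 kcal/mol for the barrier in electronic energy at B3LYP-D3/TZVP in the gas phase (above the reactant as the data set optimised it on its own) lies 18.7 kcal/mol under the calculated value.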